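I start from the structures: `CC(=O)c1ccc([C:2]([CH2:1][O:3][CH:5]=[CH2:8])=[CH2:4])cc1>>CC(=O)c1ccc([C:2](=[CH2:1])[CH2:4][CH2:8][CH:5]=[O:3])cc1`. The forecaster thought at once of a single pericyclic event. As drawn, from left to right, this step is a Claisen-type [3,3]-sigmatropic rearrangement of an allyl vinyl or allyl aryl ether, sulfide or amine.

I read the drawing atom by atom. C1 is a methylene carbon bonded to O3. O3 is bonded to C5, and C5 is double-bonded to the terminal carbon C8. C1 is also bonded to C2, and C2 is double-bonded to the terminal carbon C4. C2 also carries a benzene ring with an acetyl group para to it. That makes a chain of six atoms: C8, C5, O3, C1, C2, C4. The ends of the chain are C8 and C4. The C8-C4 bond forms. The O3-C1 bond breaks. The C5-O3 bond rises to a double bond. The C8-C5 bond drops to a single bond. The C1-C2 bond rises to a double bond. The C2-C4 bond drops to a single bond. C5 ends as an aldehyde carbon.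

Now the road to a barrier. The forecaster reasoned that both bond changes would run in one event. The forecaster argued that C2 would be the middle of an allyl radical-like fragment. It reasoned that the aryl ring would delocalize that partial radical character and so lower the barrier a little, but the premise is mistaken: an allyl fragment's radical character lies on its ends, here C1 and C4, and does not spread into a group on the middle carbon. On that premise, the forecaster judged that the acetyl group would blunt the supposed effect mildly. The forecaster assumed that the vinyl part would behave as in the parent system. It argued that a boat would cost energy against a chair because of eclipsing. The forecaster inferred a barrier from these terms.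

Then the geometry. The forecaster pictured a fairly symmetric transition state. It expected the breaking carbon-oxygen bond to be stretched and the forming carbon-carbon bond to be still open. It thought the boat should pull the termini somewhat closer than a chair. The forecaster concluded that the bond orders would change roughly halfway and that the position would be central.

I turn to the calculation. Energies are given in electronic energy at PBE0-D3(BJ)/def2-TZVP//B3LYP-D3(BJ)/def2-SVP in the gas phase and a barrier is counted from the minimum at the reactant end of the path, unless something else is named. How high is the climb? The calculation arrives at a barrier that comes to 31.6 kcal/mol in electronic energy above the minimum at the reactant end of the path at PBE0-D3(BJ)/def2-TZVP//B3LYP-D3(BJ)/def2-SVP in the gas phase. The blind forecast of 33.0 kcal/mol for the barrier in electronic energy above the minimum at the reactant end of the path at PBE0-D3(BJ)/def2-TZVP//B3LYP-D3(BJ)/def2-SVP in the gas phase was 1.4 kcal/mol too high, which counts as a hit. Across the whole step I find a reaction energy of -14.8 kcal/mol in electronic energy between the minima at the two ends of the path at PBE0-D3(BJ)/def2-TZVP//B3LYP-D3(BJ)/def2-SVP in the gas phase.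

Now the saddle point itself. Its six reacting atoms form a ring, and they lie roughly as in the boat form of cyclohexane. I take the breaking bond next. I begin with the reactant, where the optimised structure has O3-C1 measuring 1.42 Å at the reactant end of the path. The saddle point shows O3-C1 measuring 1.91 Å at the transition state. The forecast of 1.95 Å for O3-C1 was 0.04 Å too long, which counts as a hit.

Then the forming bond. The computed saddle point has C8-C4 measuring 2.36 Å. The forecast of 2.25 Å for C8-C4 was 0.11 Å too short, which counts as a hit. At the other end of the path I read C8-C4 measuring 1.54 Å at the product end of the path.

How far have the bonds come? For the scale, the charges are IAO charges and the bond orders are of Wiberg's kind, in the IAO basis, at B3LYP-D3(BJ)/def2-SVP. The two bonds that form and break carry a bond order of 0.32 for C8-C4 at the transition state and a bond order of 0.44 for O3-C1. On the C5 side I read a bond order of 1.40 for C5-O3 and a bond order of 1.51 for C8-C5. On the C2 side I read a bond order of 1.34 for C1-C2 and a bond order of 1.48 for C2-C4.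

I check the charges atom by atom. One end of the breaking bond has -0.33 e on O3 at the reactant end of the path, then -0.41 e on O3 at the transition state. Its other end has -0.04 e on C1 at the reactant end of the path, then -0.11 e on C1 at the transition state. One end of the forming bond has -0.40 e on C8 at the reactant end of the path, then -0.34 e on C8 at the transition state. Its other end has -0.29 e on C4 at the reactant end of the path, then -0.22 e on C4 at the transition state.

Now the progress of each bond. O3-C1 stands at 53% of its change in bond order. C8-C4 stands at 32% of its change in bond order. O3-C1 is further along than C8-C4 at the transition state. On average the two forming and breaking bonds stand at 43% of their change in bond order at the transition state. I look at the path as a whole. Along the path the bonds change in one stage. That leaves the position of the saddle point: the blind forecast that the transition state would be central holds: the saddle point is central.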